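The forecaster could see the structures, the bonds that change, the level and the medium; every number of the calculation stayed out of its sight. The step in front of it was `CC(C)[CH2:6][B:9]1OCCO1.C[C:1](=[O:8])[OH:5]>>CC(C)[CH3:6].C[C:1]([O:8][B:9]1OCCO1)=[O:5]`. As drawn, from left to right, this step is a protonolysis of a carbon-boron bond by a carboxylic acid through a six-membered ring. Partner A is `CC(C)[CH2:6][B:9]1OCCO1`, which bears C6 and B9, and partner B is `C[C:1](=[O:8])[OH:5]`, which bears C1, O5, H5 and O8.

In partner A the boron atom B9 stands in a five-membered ring with two oxygen atoms and also carries the methylene carbon C6, which is joined to an isopropyl group. In partner B, C1 is joined to O8 by a double bond and to O5 by a single bond, and O5 carries H5. As drawn, two bonds form, B9-O8 and C6-H5, and two break, B9-C6 and H5-O5. In the same step O5-C1 rises to a double bond and C1-O8 drops to a single bond. The atoms B9, C6, H5, O5, C1 and O8 make up the ring of six atoms at the transition state.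

The forecaster reasoned that the difficulty lay at the carbon end. It reasoned that C6 had no aryl or vinyl group or heteroatom to stabilise the negative charge building as B9-C6 lengthened. The forecaster thought that the two ring oxygens would donate into the empty orbital of B9, so that coordination of O8 should give only limited help. It judged the acid a weak proton donor toward carbon. All three points were expected to push the barrier up. The forecaster expected the transition state to be late because the carbon end was the hard part. It pictured B9-C6 strongly stretched at that point and the whole structure resembling the products. It reasoned that the developing carbanion would need quenching, so H5-O5 should also be stretched clearly beyond a normal hydroxyl bond.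

Now the calculation. The level is ωB97M-V/def2-TZVP//B3LYP-D3(BJ)/def2-SVP in the gas phase and the energies are given in electronic energy, unless something else is named; a barrier is counted from the complex of the two partners. The path has a single stage. For the step from end to end, the calculation has a reaction energy in electronic energy between the minima at the two ends of the path at ωB97M-V/def2-TZVP//B3LYP-D3(BJ)/def2-SVP in the gas phase that comes to -12.1 kcal/mol. Splitting the saddle point into its two partners gives a first account of the climb: the 50.6 kcal/mol of electronic energy to distort partner A, the 37.3 kcal/mol of electronic energy to distort partner B and the electronic interaction energy of -66.5 kcal/mol between them add up to the barrier of 21.4 kcal/mol in electronic energy above the separated molecules at B3LYP-D3(BJ)/def2-SVP in the gas phase. The electronic distortion energy of partner B at B3LYP-D3(BJ)/def2-SVP in the gas phase, 37.3 kcal/mol, is smaller than that of partner A, 50.6 kcal/mol. The barrier itself stands in the calculation as a 36.5 kcal/mol barrier in electronic energy above the complex of the two partners at ωB97M-V/def2-TZVP//B3LYP-D3(BJ)/def2-SVP in the gas phase. The blind forecast of 36.0 kcal/mol for the barrier in electronic energy above the complex of the two partners at ωB97M-V/def2-TZVP//B3LYP-D3(BJ)/def2-SVP in the gas phase came out 0.5 kcal/mol too low, which counts as a hit.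

At boron, the optimised structures show a B9-C6 distance of 1.57 Å at the reactant end of the path and a B9-C6 distance of 1.85 Å at the transition state. The forecast of 2.05 Å for B9-C6 came out 0.20 Å too long. At the acid, the bond to the proton shows an H5-O5 distance of 0.99 Å at the reactant end of the path and an H5-O5 distance of 1.28 Å at the transition state. The forecast of 1.30 Å for H5-O5 came out 0.02 Å too long, which counts as a hit. The two bonds that form stand at a B9-O8 distance of 1.54 Å and a C6-H5 distance of 1.34 Å. The product end of the path has a B9-O8 distance of 1.38 Å at the product end of the path and a C6-H5 distance of 1.10 Å.

How far have the four bonds come at the saddle point? Bond orders are Wiberg bond orders in the IAO basis and charges are IAO charges, at B3LYP-D3(BJ)/def2-SVP. Of the bonds that form, B9-O8 has made 70% of its change in bond order at the transition state, and C6-H5 has made 39% of its change in bond order. Of those that break, B9-C6 has made 42% of its change in bond order, and H5-O5 has made 49% of its change in bond order. On average the four forming and breaking bonds stand at 50% of their change in bond order. The calculation also has a synchronicity of 0.87 at the transition state. The blind forecast that the transition state would be late does not hold: the saddle point is central.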